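`CCC=[C:4]=[O:6].O=[C:2]=[CH:1]Cl`

Two new bonds form, C1-C4 and C2-O6, C1-C2 drops to a single bond and C4-O6 drops to a single bond; as drawn, no atom parts from another, and all four changes belong to the same step. The whole change is `CCC=[C:4]=[O:6].O=[C:2]=[CH:1]Cl>>CC/C=[C:4]1\[O:6][C:2](=O)[C@H:1]1Cl`.

Atoms C4 and O6 belong to ethylketene, `CCC=[C:4]=[O:6]`. C4 is its central carbon, doubly bonded to the terminal oxygen O6 on one side and to an unlabelled carbon on the other. That unlabelled carbon carries one hydrogen and the ethyl group, so the ethyl group stands next to C4. Atoms C1 and C2 belong to chloroketene, `O=[C:2]=[CH:1]Cl`. Here C2 is the central carbon, doubly bonded to C1 and to an unlabelled oxygen. C1 is the terminal carbon and carries one hydrogen and the chlorine, which therefore stands directly on a reacting atom.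

The product is `CC/C=[C:4]1\[O:6][C:2](=O)[C@H:1]1Cl`, a beta-lactone. Its skeleton contains a four-membered ring. Read round that ring, the atoms run O6, C2, C1, C4, and back to O6. O6 began as a terminal oxygen and is now the ring oxygen, bonded to both C2 and C4. C2 has gone from two double bonds to one: it is the lactone carbonyl carbon, and the unlabelled oxygen remains on it as the carbonyl oxygen. C1 is a saturated ring carbon that keeps its hydrogen and its chlorine, so the chlorine ends on a ring atom, next to the carbonyl carbon. C4 also has one double bond left, the one to the unlabelled carbon, and that bond now stands outside the ring. The ethyl group remains on this unlabelled carbon and so ends outside the ring as well. C1 and C4 are neighbours in the ring, which places the carbon bearing the chlorine directly beside the carbon bearing the exocyclic double bond. The drawing also specifies the configuration at C1 and the geometry of the exocyclic double bond.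

For this reaction's class there is a card, counted over 47 reactions that we computed ourselves; as drawn, each is a [2+2] cycloaddition of two ketenes to a 4-alkylidene beta-lactone (the diketene type), and each has a path that joins its two ends; all of them pair two ketenes with at most one group each, and have a halogen as their varied group. At ωB97M-V/def2-TZVP//B3LYP-D3(BJ)/def2-SVP in the gas phase, all energies are electronic; a barrier counts from the separated molecules. The card's median barrier is 13.7 kcal/mol, and eight of ten of its barriers lie between 9.3 kcal/mol and 18.6 kcal/mol. Tried on its own members, each left out in turn, the median of the others misses the calculated barrier by 2.9 kcal/mol on the mean; 40% of these estimates lie within two kcal/mol. Left out in its turn, this reaction is given 13.6 kcal/mol. Its calculated barrier is 18.1 kcal/mol. This barrier lies inside the span in which eight of ten of the card's barriers lie. The estimate missed by 4.5 kcal/mol, too low; that is larger than the card's mean error of 2.9 kcal/mol. At the saddle point, for C1-C4 the card's middle eight tenths run from 1.64 Å to 1.92 Å, the card's estimate is 1.78 Å, the calculated length 1.82 Å; for C2-O6 the card's middle eight tenths run from 2.35 Å to 2.60 Å, the card's estimate is 2.44 Å, the calculated length 2.45 Å. Judged by how far the bond changes have come, the transition state is early.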